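`C[C:6](C)(/[CH:3]=[CH:4]/c1ccc(F)cc1)[S:8][C:9]#[N:7]`

Six atoms make up the ring in which the bonds change: C6, C3, C4, N7, C9 and S8. The reaction as drawn is `C[C:6](C)(/[CH:3]=[CH:4]/c1ccc(F)cc1)[S:8][C:9]#[N:7]>>C[C:6](C)=[CH:3][C@@H:4](c1ccc(F)cc1)[N:7]=[C:9]=[S:8]`. The step drawn here, read from left to right, is a [3,3]-sigmatropic rearrangement of an allylic cyanate or thiocyanate to an isocyanate or isothiocyanate.

On the left, C6 carries two methyl groups and the sulfur S8, and S8 carries the cyano group, in which C9 is triple-bonded to N7. C6 is also joined to C3, and C3 is double-bonded to C4, which bears the fluorophenyl ring. On the right, the sulfur has come off C6 and the nitrogen sits on C4. One bond forms and one breaks as drawn: N7-C4 is the new bond and S8-C6 breaks. In the drawing, C6-C3 rises to a double bond and C3-C4 drops to a single bond. C9-S8 rises to a double bond, and N7-C9 drops from triple to double. C6 ends up in an alkene with its two methyl groups still on it, and C4 keeps its hydrogen and its ring. The sulfur ends as the outer atom of the isothiocyanate group, and N7 is joined to both C9 and C4.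

For the energies that come next, unless the sentence names something else, read every energy as electronic energy at B3LYP-D3(BJ)/def2-SVP in the gas phase and every barrier as measured from the minimum at the reactant end of the path. By bond order is meant the Wiberg bond order in the IAO basis.

Follow the path from the reactant end, watching the distance from N7 to C4 and the bond from S8 to C6. Once 2% of the stretch of the path in which the bonds change lies behind, the electronic energy at B3LYP-D3(BJ)/def2-SVP in the gas phase has come to 3.7 kcal/mol above the minimum at the reactant end of the path; N7-C4 measures 2.90 Å (bond order 0.02), S8-C6 measures 2.06 Å (0.75).

Where does the transition state lie? The transition state lies at 65% of the stretch of the path in which the bonds change.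

How high is it? The climb comes out as a 13.5 kcal/mol barrier above the minimum at the reactant end of the path, in electronic energy at B3LYP-D3(BJ)/def2-SVP in the gas phase. Beside it, the calculation gives a 22.4 kcal/mol barrier above the minimum at the reactant end of the path, in electronic energy at ωB97M-V/def2-TZVP//B3LYP-D3(BJ)/def2-SVP in the gas phase. The path has a single stage.

How far have the two bonds gone at that point? At the transition state the two forming and breaking bonds stand, on average, at 57% of their change in bond order; under 40% counts as early and over 60% as late, so it is central; the per cent of the stretch measures something else, the place on the way.

Do N7-C4 and S8-C6 change together, or one after the other? Along the path N7-C4 lags behind S8-C6. In terms of the path, S8-C6 reaches half of its change at 28% of the stretch of the path in which the bonds change, and N7-C4 reaches half of its change at 77% of that stretch.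

Now look again at the same atoms, N7 and C4, S8 and C6, past the transition state. Once 75% of the stretch of the path in which the bonds change lies behind, the electronic energy at B3LYP-D3(BJ)/def2-SVP in the gas phase has come to 12.7 kcal/mol above the minimum at the reactant end of the path; N7-C4 measures 1.97 Å (bond order 0.45), S8-C6 measures 3.11 Å (0.07). The point at 75% of that stretch is not the path's end: its energy stands 20.3 kcal/mol above the minimum at the product end of the path. For the whole step there is a -7.6 kcal/mol reaction energy between the minima at the two ends of the path, in electronic energy at B3LYP-D3(BJ)/def2-SVP in the gas phase. This step's reaction energy is better taken from ωB97M-V/def2-TZVP, which on the same geometries gives -1.6 kcal/mol.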